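`[CH:3]#[N+:9][O-:2].CS[CH:4]=[CH2:8]>>CS[C@H:4]1[O:2][N:9]=[CH:3][CH2:8]1`

`Fc1ccc([C:3]#[N+:9][O-:2])cc1.CS[CH:4]=[CH2:8]>>CS[C@@H:4]1[O:2][N:9]=[C:3](c2ccc(F)cc2)[CH2:8]1`

Read from left to right, both reactions drawn here are of one class: each is a 1,3-dipolar cycloaddition of a nitrile oxide to an alkene.

The single change between the two structures stands on C3: the hydrogen member has a hydrogen atom on this carbon, and the 4-fluorophenyl member has a 4-fluorophenyl group there, a benzene ring bound through one ring carbon and bearing fluorine at the position opposite. C3 is itself an atom that takes on a new bond, so the varied group sits directly on a reacting atom. Each nitrile oxide is a chain of three atoms, C3, N9 and O2, with a formal positive charge on N9 and a formal negative charge on O2. The partner in both members is methyl vinyl sulfide, whose C8-C4 double bond joins a methylene end, C8, to C4, the carbon that bears the methylthio group. Two new bonds form: C3-C8 joins the nitrile oxide carbon to the methylene end, and O2-C4 joins the oxygen to the sulfur-bearing carbon. No bond breaks as drawn. C8-C4 drops to a single bond, and C3-N9, drawn triple in the reactant, is drawn double in the product. Each product is a five-membered dihydroisoxazole ring of O2, N9, C3, C8 and C4, with the methylthio group on C4 and the varied group still on C3.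

Both members' barriers are counted from the separated molecules; one set of geometries, from B3LYP-D3(BJ)/def2-SVP, serves both kinds of energy, and the harmonic frequencies come from there too; gaps of 1.0 kcal/mol or less are left uncalled; the numbers compared are barriers at B3LYP-D3(BJ)/def2-SVP in the gas phase; to get the zero-point-corrected energy, the harmonic vibrations' zero-point energy is added to the electronic energy. In electronic energy the barrier is 6.6 kcal/mol for the hydrogen member and 5.6 kcal/mol for the 4-fluorophenyl member: the two lie 1.0 kcal/mol apart, too close to call. The barriers in the zero-point-corrected energy are 8.1 kcal/mol for the hydrogen member and 6.6 kcal/mol for the 4-fluorophenyl member, a gap of 1.5 kcal/mol with the 4-fluorophenyl member as the lower. With the change of the kind of energy the hydrogen member's barrier moves by +1.5 kcal/mol and the 4-fluorophenyl member's by +1.0 kcal/mol; the gap, the 4-fluorophenyl member's barrier less the hydrogen member's, goes from -1.0 kcal/mol to -1.5 kcal/mol: a move of 0.5 kcal/mol. Taking the counted pairs of the class together, 781 pairs of 884 reactions, a gap moves by 0.2 kcal/mol in the median where a barrier moves by 0.8 kcal/mol (sizes alone), and by 0.4 kcal/mol or less in eight pairs of ten; of the 445 pairs whose gap is called in electronic energy, the order is kept in the zero-point-corrected energy by 422, turned round by none and too close to call for 23; the count holds this pair too. Should a further pair of this class come up, the gap in the zero-point-corrected energy is usually found within 0.4 kcal/mol of the gap in electronic energy; the barriers themselves move at least twice as far: 0.8 kcal/mol in the median against 0.2 kcal/mol; these numbers are on the change of the kind of energy alone, not on how true the harmonic treatment is. For this pair the gap's move is 0.5 kcal/mol: beyond the 0.4 kcal/mol of eight in ten; in electronic energy the two are too close to call; in the zero-point-corrected energy the 4-fluorophenyl member has the lower barrier.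

How often such an estimate holds was counted on some computed cases of the class; for further cases it may hold less often.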